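Take the reactant, `[H]/[N:4]=[C:9]([NH2:5])/[C:7](=N\[H])[C:2](C)=[CH:1]N`, and read what sits where. Two carbons are bonded to each other, C7 and C9, and each carries a double bond to a nitrogen with one hydrogen on it; at C9 that nitrogen is N4. C9 also holds an amino group, N5. C7 holds a carbon chain instead: C2 with its methyl group, double-bonded to C1, and C1 bears an amino group of its own.

What can this molecule do? Here is channel 1: `[H]/N=[C:7](C(C)=CN)\[C:9](=[N:4]\[H])[NH2:5]>>[H]/N=[C:7](/C(C)=C\N)[NH:4][C-:9]=[NH2+:5]`. C7-N4 forms and C7-C9 breaks, C9-N4 drops to a single bond, and C9-N5 rises to a double bond. In the product N4 stands between C7 and C9, and C9 carries a formal negative charge next to N5 with a formal positive one. At the transition state three of the four labelled atoms form a ring, C7, C9 and N4, and C9-N5 lies outside it.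

And channel 2? Here it is: `[H]/N=[C:9](N)/[C:7](=N\[H])[C:2](C)=[CH:1]N>>[H]/N=[C:9](\N)[C@@H:1](N)[C:2](C)=[C:7]=N`. C9-C1 forms and C7-C9 breaks here too, C7-C2 rises to a double bond, and C2-C1 drops to a single bond. In the product C9 sits on C1, and C7 stands between two double bonds, one to C2 and one to its nitrogen. The reacting atoms at this transition state form a ring of four atoms. Both channels lose the same bond. They differ in the new one: nitrogen to C7 in one, carbon to C9 in the other.

What would you expect from these drawings? The forecaster reasoned that a nitrogen lone pair in channel 1 could feed the vacancy developing on C7. It argued that donation from both nitrogens would stabilise the divalent carbon in the product. For channel 2 the forecaster judged that the four-membered arrangement would force poor overlap. It expected that the migrating carbon would get no lone-pair assistance. The forecaster expected that channel 1 would have the lower barrier, and it guessed a size for the gap.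

The energies are the RGD1 data set's own, at B3LYP-D3/TZVP; the set assigned each saddle point to its reaction with a trained classifier and reports no path followed from any of them at a DFT level; bond orders and charges are ours, at B3LYP-D3(BJ)/def2-SVP on the data set's geometries. Barriers are counted from the reactant as the data set optimised it on its own; unless something else is named they are given in electronic energy, in the gas phase, at B3LYP-D3/TZVP.

The blind forecast that channel 1 would have the lower barrier holds: the barrier in electronic energy at B3LYP-D3/TZVP in the gas phase (above the reactant as the data set optimised it on its own) on channel 1, 63.7 kcal/mol, is lower than that on channel 2, 79.8 kcal/mol. The blind forecast of 12.0 kcal/mol for the gap by which channel 1 would lie below the other, both barriers taken in electronic energy at B3LYP-D3/TZVP in the gas phase (above the reactant as the data set optimised it on its own), came out 4.1 kcal/mol too small. Channel 1 has the lower barrier of the two channels told here, and the barrier in electronic energy at B3LYP-D3/TZVP in the gas phase (above the reactant as the data set optimised it on its own) of channel 2 lies 16.1 kcal/mol above that of channel 1.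

What do the two saddle points look like? In channel 1 the ring of three atoms shows 1.68 Å for C7-N4 and 1.69 Å for C7-C9 at the transition state of channel 1. The bond orders are of Wiberg's kind, in the IAO basis, at B3LYP-D3(BJ)/def2-SVP on the data set's geometries. How far has each bond come? C7-N4 has made 54% of its change in bond order at the transition state of channel 1, and C7-C9 has made 35% of its change in bond order. C7-N4 is further along than C7-C9 at the transition state of channel 1, and the transition state of channel 1 is central.

The ring of four atoms in channel 2 shows 2.21 Å for C9-C1 and 1.91 Å for C7-C9 at the transition state of channel 2. How far has each come here? C9-C1 has made 31% of its change in bond order, and C7-C9 has made 49% of its change in bond order. The transition state of channel 2 is early.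

Now the products. The reaction energy in electronic energy at B3LYP-D3/TZVP in the gas phase (between the molecules of the two sides, each as the data set optimised it on its own) on channel 2, 15.5 kcal/mol, is lower than that on channel 1, 23.0 kcal/mol.

Back to C7-C9, the bond both channels break. The share of its change in bond order that C7-C9 has made at the transition state of channel 1, 35%, is smaller than that at the transition state of channel 2, 49%. C7-C9 at the transition state of channel 1, 1.69 Å, is shorter than that bond at the transition state of channel 2, 1.91 Å. Does the C7-C9 distance at the transition state go along with the barrier here? In this pair the lower barrier in electronic energy at B3LYP-D3/TZVP in the gas phase goes with the shorter C7-C9 distance at the transition state.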